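How high is the barrier for this step? Start with the drawing.

`[Rh+2:3]<-1<-2<-3<-4(<-[cH]5[cH-]4[cH]1[cH]3[cH]52)(<-[n:2]1c(ncc(c1O)F)-c1[cH:5]c(C2CC2)n(Cc2ccccc2F)n1)[O:4]C(=[O:1])C>>[Rh+2:3]<-1<-2<-3<-4<-5([c:5]6c(-c7ncc(c(O)[n:2]75)F)nn(c6C5CC5)Cc5ccccc5F)(<-[O:4]=C(C)[OH:1])<-[cH]5[cH]1[cH-]2[cH]3[cH]54`

An arrow marks a ligand atom that lends electrons to the metal, and neighbouring carbons with arrows are held side-on as one unit. What happens here is a carbon-hydrogen cleavage at rhodium in which a bound carboxylate takes the hydrogen. By the drawing, Rh3-C5 and H5-O1 form, and C5-H5 breaks. Geometries and energies stem from OrbMol v2, a neural network potential. At the start Rh3 carries cyclopentadienyl and acetate. The ring nitrogen N2 also sits on Rh3, the pyrazole carbon C5 still carries H5, and O1 is the free oxygen of the acetate, whose other oxygen O4 holds the metal. At the start C5 is within reach of Rh3, a contact that is not drawn. The complex carries a single positive charge, with no counterion. The barrier is counted from the form with one free carboxylate arm, not from the chelate.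

The forecaster had the kind of step, the drawing and a short note on the start, and no number. It reasoned that the start was already a pre-organised complex with C5 touching Rh3, that the cost of opening the acetate and bringing the carbon-hydrogen bond to the metal was already paid, and that only the proton shift remained, which pointed to a small barrier. It took C5 for the electron-rich carbon of a pyrazole that donated well into an electrophilic cationic metal, with the acidified H5 moving easily to the basic O1. The bare cyclopentadienyl ring, it thought, left the metal more electrophilic and less crowded than a heavily substituted ring, while the cyclopropyl group pointed away and added little strain. For the finish it weighed a strong rhodium-aryl bond in a chelate and gas-phase charge stabilisation against a neutral acid on O4 being a weaker ligand than acetate, and it settled on a modestly exothermic step. At the transition state it pictured Rh3-C5 already near its final length and a moderately early proton transfer.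

Now the calculation. OrbMol v2 was fitted to ωB97M-V/def2-TZVPD; a small network taught at that level on like steps corrected the electronic energies. Zero-point energy is left out of the electronic energies, while a hydrogen moves in this step. Energies are gas-phase electronic energy, measured from the starting form. The step has to clear a 9.9 kcal/mol barrier. The path was followed from a single starting conformer. For the barrier the guess came to 7.0 kcal/mol, 2.9 kcal/mol too low. Counted from the start, the final form is 4.5 kcal/mol lower. The finish then faces a return barrier of 14.4 kcal/mol. For the end minus the start the forecast was -6.0 kcal/mol, 1.5 kcal/mol too low.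

On to the geometry. Rh3-C5 runs from 2.33 Å through 2.13 Å at the top to 2.02 Å. The guess for Rh3-C5 at the saddle point, 2.16 Å, came out 0.03 Å too long. C5-H5 is 1.08 Å at the outset and 1.30 Å at the top. On C5-H5 at the saddle the forecaster offered 1.33 Å, which is 0.03 Å too long. At the top H5-O1 is 1.32 Å, at the finish 0.99 Å. At the top the angle C5-H5-O1 comes to 177°. At the top the angle O4-Rh3-C5 comes to 95°. At the top the angle N2-Rh3-C5 is 78°, at the finish 78°. Rh3-N2 runs from 2.13 Å through 2.13 Å at the top to 2.14 Å. At the outset Rh3-O4 is 2.03 Å, at the top 2.08 Å, at the finish 2.14 Å.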